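`c1ccc([C:1]2=[CH:6][CH:4]=[CH:2][CH2:8][S:3]2)cc1`

Notes to self, structures first. The phenyl group sits on C1, and C1 is bonded to S3 and doubly bonded to C6. On the other side of S3 stands the methylene carbon C8, and C8 is bonded to C2. The ring has six atoms, one of them sulfur.

The step as drawn: `c1ccc([C:1]2=[CH:6][CH:4]=[CH:2][CH2:8][S:3]2)cc1>>c1ccc([C:1](=[S:3])/[CH:6]=[CH:4]\[CH:2]=[CH2:8])cc1`. The step drawn here, read from left to right, is a six-electron ring opening of a 2H-thiopyran, in which the bond from sulfur to the saturated ring carbon breaks, to an open-chain thiocarbonyl compound with a cis middle double bond. Reading across the arrow, S3-C8 breaks, S3-C1 rises to a double bond, C8-C2 rises to a double bond and C4-C6 rises to a double bond, while C2-C4 drops to a single bond and C6-C1 drops to a single bond.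

The forecaster reasoned that the step trades a carbon-sulfur sigma bond for a carbon-sulfur pi bond and an open conjugated chain. It reasoned that the new pi bond would be weak, and that the sigma bond lost would be fairly strong. The forecaster expected the open form to lie above the ring. The forecaster judged that conjugation through the phenyl group and the chain would help the product, but that this would fall short of overturning the preference for the ring. The forecaster pictured the pi electrons staying delocalized over the six ring atoms during the opening, and expected that to keep the barrier below the strength of the bond being severed.

Time to put energies on this. Unless something else is named, an energy here is an electronic energy at ωB97M-V/def2-TZVP on geometries from B3LYP-D3(BJ)/def2-SVP in the gas phase and a barrier is counted from the reactant at its lowest located minimum. For the opening, the calculation has a barrier of 33.1 kcal/mol above the reactant at its lowest located minimum, in electronic energy at ωB97M-V/def2-TZVP//B3LYP-D3(BJ)/def2-SVP in the gas phase. The blind forecast of 31.0 kcal/mol for the barrier in electronic energy above the reactant at its lowest located minimum at ωB97M-V/def2-TZVP//B3LYP-D3(BJ)/def2-SVP in the gas phase was 2.1 kcal/mol too low.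

Zero-point energy is the next thing to add, and with it the calculation shows a barrier of 31.8 kcal/mol above the reactant at its lowest located minimum, in electronic energy with zero-point energy at ωB97M-V/def2-TZVP//B3LYP-D3(BJ)/def2-SVP in the gas phase. Enthalpy brings a barrier of 31.7 kcal/mol above the reactant at its lowest located minimum, in enthalpy at ωB97M-V/def2-TZVP//B3LYP-D3(BJ)/def2-SVP in the gas phase. Free energy comes next, with a barrier of 31.8 kcal/mol above the reactant at its lowest located minimum, in free energy (harmonic, 1 atm) at ωB97M-V/def2-TZVP//B3LYP-D3(BJ)/def2-SVP in the gas phase.

The treatment of low modes after Grimme gives each vibration an entropy between that of a harmonic oscillator and that of a free rotor, closer to the rotor the softer the vibration, while zero-point energy and enthalpy stay harmonic. With that treatment the saddle point shows a barrier of 31.8 kcal/mol above the reactant at its lowest located minimum, in free energy (low modes after Grimme, 1 atm) at ωB97M-V/def2-TZVP//B3LYP-D3(BJ)/def2-SVP in the gas phase.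

Now the standard state. The harmonic treatment gives a barrier of 31.8 kcal/mol above the reactant at its lowest located minimum, in free energy (harmonic, 1 M) at ωB97M-V/def2-TZVP//B3LYP-D3(BJ)/def2-SVP in the gas phase. The treatment after Grimme gives a barrier of 31.8 kcal/mol above the reactant at its lowest located minimum, in free energy (low modes after Grimme, 1 M) at ωB97M-V/def2-TZVP//B3LYP-D3(BJ)/def2-SVP in the gas phase.

Now where the step leads. The path's two ends show a reaction energy of 19.5 kcal/mol between the minima at the two ends of the path, in electronic energy at B3LYP-D3(BJ)/def2-SVP in the gas phase. The same two minima show a reaction energy of 24.6 kcal/mol between the minima at the two ends of the path, in electronic energy at ωB97M-V/def2-TZVP//B3LYP-D3(BJ)/def2-SVP in the gas phase. The two species show a reaction energy of 19.2 kcal/mol between the reactant and the product, each at its lowest located minimum, in electronic energy at ωB97M-V/def2-TZVP//B3LYP-D3(BJ)/def2-SVP in the gas phase. The blind forecast of 15.0 kcal/mol for the reaction energy in electronic energy between the reactant and the product, each at its lowest located minimum at ωB97M-V/def2-TZVP//B3LYP-D3(BJ)/def2-SVP in the gas phase was 4.2 kcal/mol too low.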